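The structures to look at are these: `CC[C:9]#[N+:2][CH2-:6].CNC(=O)[CH:5]=[CH2:4]>>CC[C:9]1=[N:2][CH2:6][C@H:5](C(=O)NC)[CH2:4]1`. The forecaster thought at once of a very electron-rich dipole with a high-lying frontier orbital meeting an electron-poor alkene polarized by its conjugated amide group.

The step drawn here, read from left to right, is a 1,3-dipolar cycloaddition of a nitrile ylide to an alkene. Partner A is `[CH2-:6][N+:2]#[C:9]CC`, which bears N2, C6 and C9, and partner B is `[CH2:4]=[CH:5]C(=O)NC`, which bears C4 and C5.

Read from the drawing, C6 is a methylene end, C9 carries the ethyl group, and N2 stands between them. C4 is the terminal carbon of the double bond, and C5 bears the amide group. Two bonds form, C9-C4 and C6-C5. The product is drawn with a five-membered ring holding one carbon-nitrogen double bond.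

How high should the barrier be? The forecaster reasoned that the filled orbital of partner A would meet the empty orbital of partner B, and it expected that pairing to give a low barrier. It judged the amide group only a moderate activator, and it expected the s-cis arrangement of the carbonyl to keep that group in conjugation. The forecaster inferred from these points a value for the enthalpy barrier above the separated molecules.

Would the two new bonds grow at one pace? The forecaster argued that they should not. It reasoned that C4 would carry the largest coefficient in the empty orbital and that C9 would bring a large coefficient in the filled orbital. C9-C4 was thought to be the more advanced bond for that reason. C6-C5 should lag and stay clearly the longer of the two, with C5 expected to be the less electrophilic carbon.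

Where on the path should the transition state stand? The forecaster pictured a strongly exothermic change, with a high-energy dipole and a weak double bond going over into two new single bonds and a cyclic imine. It concluded that the transition state would be early, with both forming bonds still long.

Now the energies. What follows is enthalpy at ωB97M-V/def2-TZVP on geometries from B3LYP-D3(BJ)/def2-SVP in the gas phase, with each barrier counted from the separated molecules, wherever nothing else is named. Between the two ends of the step stands a reaction energy of -74.3 kcal/mol between the separate, relaxed molecules of the two sides, in enthalpy at ωB97M-V/def2-TZVP//B3LYP-D3(BJ)/def2-SVP in the gas phase. The calculation gives a barrier of 2.8 kcal/mol above the complex of the two partners, in enthalpy at ωB97M-V/def2-TZVP//B3LYP-D3(BJ)/def2-SVP in the gas phase. Next comes a barrier of 0.2 kcal/mol above the separated molecules, in enthalpy at ωB97M-V/def2-TZVP//B3LYP-D3(BJ)/def2-SVP in the gas phase. The blind forecast of 7.0 kcal/mol for the barrier in enthalpy above the separated molecules at ωB97M-V/def2-TZVP//B3LYP-D3(BJ)/def2-SVP in the gas phase lies 6.8 kcal/mol over the calculated value.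

What does it cost the partners to reach that point, and what do they get back? Both must distort, and the electronic distortion energy of partner B at B3LYP-D3(BJ)/def2-SVP in the gas phase, 2.6 kcal/mol, is smaller than that of partner A, 6.2 kcal/mol. Against that cost stands an electronic interaction energy of -12.1 kcal/mol between the two distorted partners at the transition state at B3LYP-D3(BJ)/def2-SVP in the gas phase.

What does the saddle point look like? It carries a single imaginary frequency of 199i cm-1. C9-C4 makes up 52% of the stretching of the two forming bonds in the imaginary mode, and C6-C5 makes up 48% of the stretching of the two forming bonds in the imaginary mode. The optimised structure has C9-C4 measuring 2.34 Å at the transition state. The forecast of 2.25 Å for C9-C4 is 0.09 Å shorter than the calculated value and counts as a hit. The second new bond shows C6-C5 measuring 2.76 Å. The forecast of 2.55 Å for C6-C5 is 0.21 Å shorter than the calculated value. The finished ring has C9-C4 measuring 1.52 Å at the product end of the path and C6-C5 measuring 1.57 Å.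

How much of the change in bonding has happened at the transition state? By bond order is meant the Wiberg bond order in the IAO basis, by charge the IAO charge, at B3LYP-D3(BJ)/def2-SVP. The new bonds stand at a C9-C4 bond order of 0.25 at the transition state and a C6-C5 bond order of 0.15. Inside the partners the same point has a C4-C5 bond order of 1.67 and a C6-N2 bond order of 1.50. C9-C4 has made 24% of its change in bond order, and C6-C5 has made 15% of its change in bond order. On average the two forming bonds stand at 19% of their change in bond order. The blind forecast that the transition state would be early holds: this is an early transition state.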